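As drawn, `CC(=O)[C:4]#[N+:5][N-:8]C.C[C:6]#[C:2]C=O>>CC(=O)[c:4]1[n:5][n:8](C)[c:6](C)[c:2]1C=O` places an acetyl group on C4 and a methyl group on N8, with N5 between these two ends. The other molecule carries an aldehyde group on C2 and a methyl group on C6. The step drawn here, read from left to right, is a 1,3-dipolar cycloaddition of a nitrile imine to an alkyne. Two bonds form, C4-C2 and N8-C6. The product has a ring of five atoms, and all four groups stay on it.

How high should the barrier be? The forecaster reasoned that the aldehyde on C2 would lower the empty orbital of the alkyne. It reasoned that the frontier gap between the nitrile imine and this alkyne should be small. The forecaster thought the acetyl on C4 would work against this by drawing density from the attacking carbon. The methyl on C6 should also hinder the approach of N8. The forecaster judged that these effects would leave the barrier above that of an unsubstituted alkyne. On the reaction energy, the forecaster argued that two pi bonds traded for two sigma bonds should release energy, and that the aromatic ring of the product should add to the release. The forecaster expected the neighbouring methyl and aldehyde groups to trim this slightly.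

For the numbers that follow, unless the sentence names something else, read every energy as electronic energy at ωB97M-V/def2-TZVP on geometries from B3LYP-D3(BJ)/def2-SVP in the gas phase and every barrier as measured from the separated molecules. The calculation gives a barrier of 5.4 kcal/mol above the separated molecules, in electronic energy at ωB97M-V/def2-TZVP//B3LYP-D3(BJ)/def2-SVP in the gas phase. The blind forecast of 14.0 kcal/mol for the barrier in electronic energy above the separated molecules at ωB97M-V/def2-TZVP//B3LYP-D3(BJ)/def2-SVP in the gas phase lies 8.6 kcal/mol over the calculated value.

This is one saddle point, and its barrier can be quoted in several kinds of energy. The first correction is zero-point energy, and the saddle point then stands at a barrier of 6.2 kcal/mol above the separated molecules, in electronic energy with zero-point energy at ωB97M-V/def2-TZVP//B3LYP-D3(BJ)/def2-SVP in the gas phase. Enthalpy is the next kind, with a barrier of 5.8 kcal/mol above the separated molecules, in enthalpy at ωB97M-V/def2-TZVP//B3LYP-D3(BJ)/def2-SVP in the gas phase. Free energy comes after it, and here the barrier, counted from the separated molecules, rises by 14.1 kcal/mol when free energy (harmonic, 1 atm) takes the place of electronic energy at B3LYP-D3(BJ)/def2-SVP in the gas phase. The same saddle point has a barrier of 19.5 kcal/mol above the separated molecules, in free energy (harmonic, 1 atm) at ωB97M-V/def2-TZVP//B3LYP-D3(BJ)/def2-SVP in the gas phase.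

The treatment of low modes after Grimme gives each vibration an entropy between that of a harmonic oscillator and that of a free rotor, closer to the rotor the softer the vibration, while zero-point energy and enthalpy stay harmonic. With that treatment the step has a barrier of 19.7 kcal/mol above the separated molecules, in free energy (low modes after Grimme, 1 atm) at ωB97M-V/def2-TZVP//B3LYP-D3(BJ)/def2-SVP in the gas phase. The standard state is the remaining choice, and the harmonic treatment then gives a barrier of 17.6 kcal/mol above the separated molecules, in free energy (harmonic, 1 M) at ωB97M-V/def2-TZVP//B3LYP-D3(BJ)/def2-SVP in the gas phase. That standard state, with the low modes after Grimme, gives a barrier of 17.8 kcal/mol above the separated molecules, in free energy (low modes after Grimme, 1 M) at ωB97M-V/def2-TZVP//B3LYP-D3(BJ)/def2-SVP in the gas phase.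

The step leads to the product. The path has a reaction energy that comes to -102.9 kcal/mol between the minima at the two ends of the path, in electronic energy at ωB97M-V/def2-TZVP//B3LYP-D3(BJ)/def2-SVP in the gas phase. The geometry method gives a reaction energy that comes to -96.8 kcal/mol between the minima at the two ends of the path, in electronic energy at B3LYP-D3(BJ)/def2-SVP in the gas phase. The separated species show a reaction energy that comes to -120.4 kcal/mol between the separate, relaxed molecules of the two sides, in electronic energy at ωB97M-V/def2-TZVP//B3LYP-D3(BJ)/def2-SVP in the gas phase. The blind forecast of -80.0 kcal/mol for the reaction energy in electronic energy between the separate, relaxed molecules of the two sides at ωB97M-V/def2-TZVP//B3LYP-D3(BJ)/def2-SVP in the gas phase lies 40.4 kcal/mol over the calculated value.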